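`CO[c:6]1o[cH:2][cH:1][cH:7]1.Clc1ccccc1[CH:3]=[O:5]`

I start with the ring of six reacting atoms: C6, C7, C1, C2, C3 and O5. Here is the reaction as drawn for one member: `CO[c:6]1o[cH:2][cH:1][cH:7]1.Clc1ccccc1[CH:3]=[O:5]>>CO[C@@:6]12O[C@@H:2]([CH:1]=[CH:7]1)[C@H:3](c1ccccc1Cl)[O:5]2`. The ring molecule `CO[c:6]1[cH:7][cH:1][cH:2]o1` brings C2, C1, C7 and C6. The aldehyde `[O:5]=[CH:3]c1ccccc1Cl` brings C3 and O5. Two bonds form: C2-C3 and C6-O5. C3-O5 drops to a single bond, and C1-C7 rises to a double bond.

Now the one change. It is the group on C3. In the member drawn, that group is 2-chlorophenyl. In the other member it is dimethoxymethyl, with `COC([CH:3]=[O:5])OC` as the partner. C3 gains a bond. The varied group therefore sits directly on a reacting atom.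

I have two questions. What does this swap do to the barrier? What does it do to the two new bonds?

Barrier first. I fix the convention: unless the sentence names something else, read every energy as electronic energy at ωB97M-V/def2-TZVP on geometries from B3LYP-D3(BJ)/def2-SVP in the gas phase and every barrier as measured from the separated molecules. The members are compared by their exo transition states, and the endo ones are left out. In the calculation, from the 2-chlorophenyl member to the dimethoxymethyl member the barrier in electronic energy above the separated molecules at ωB97M-V/def2-TZVP//B3LYP-D3(BJ)/def2-SVP in the gas phase goes down by 2.9 kcal/mol, from 13.5 kcal/mol to 10.6 kcal/mol.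

Next, the two transition states, one bond at a time. I fix the second convention: the bond orders are of Wiberg's kind, in the IAO basis, at B3LYP-D3(BJ)/def2-SVP. The group stands on C3. The bond to ask about now is C2-C3. The share of its change in bond order that C2-C3 has made at the transition state of the 2-chlorophenyl member, 67%, and that at the transition state of the dimethoxymethyl member, 63%, are about the same. I note that and move on. Then comes C6-O5, the bond that closes the ring at the oxygen on C3. The share of its change in bond order that C6-O5 has made at the transition state of the dimethoxymethyl member, 24%, is smaller than that at the transition state of the 2-chlorophenyl member, 33%.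

Which bond is further along inside each member? C2-C3 is further along than C6-O5 at the transition state of the 2-chlorophenyl member, and at the transition state of the dimethoxymethyl member, C6-O5 is less advanced than C2-C3. What about both bonds on average? The mean share of their change in bond order that the two forming bonds have made at the transition state of the dimethoxymethyl member, 44%, is smaller than that at the transition state of the 2-chlorophenyl member, 50%.

How evenly do the two bonds change? The synchronicity at the transition state of the 2-chlorophenyl member, 0.65, is larger than that at the transition state of the dimethoxymethyl member, 0.56. Where on the path do these saddle points stand? In the calculation, the transition state is central in both members.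

Now the end of the step. The reaction energy in electronic energy between the separate, relaxed molecules of the two sides at ωB97M-V/def2-TZVP//B3LYP-D3(BJ)/def2-SVP in the gas phase for the 2-chlorophenyl member, -6.3 kcal/mol, is higher than that for the dimethoxymethyl member, -11.2 kcal/mol.

I go back to the barrier once more, on the geometries' own footing. The barrier in electronic energy above the separated molecules at B3LYP-D3(BJ)/def2-SVP in the gas phase for the dimethoxymethyl member, 7.9 kcal/mol, is lower than that for the 2-chlorophenyl member, 12.9 kcal/mol.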